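The problem as set: take `C[C:2](C)=[NH:7].C[CH2:1][C:9](C)(O)[OH:4]>>C[C:2](C)([NH2:7])[CH2:1]C.C[C:9](O)=[O:4]`. How high is the barrier, and which of the two forming bonds, N7-H4 or C2-C1, is further along at the transition state? The convention for the answer comes next. The RGD1 data set reports no path followed from this saddle point at a DFT level; it assigned the saddle point to this reaction with a trained classifier. The saddle point and the energies are the set's: electronic energies at B3LYP-D3/TZVP in the gas phase, each side as the set optimised it, each molecule on its own. Ours, at B3LYP-D3(BJ)/def2-SVP on the set's geometries, are the bond orders (Wiberg, IAO basis) and the IAO charges.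

I read the structures. One reactant is `C[C:2](C)=[NH:7]`, the other is `C[CH2:1][C:9](C)(O)[OH:4]`. The products are `C[CH2:1][C:2](C)(C)[NH2:7]` and `C[C:9](=[O:4])O`. Two bonds form: C2-C1 forms and N7-H4 forms. Two bonds break: C1-C9 breaks and H4-O4 breaks. C9-O4 rises to a double bond. C2-N7 drops to a single bond. The reacting atoms form a ring of six atoms at the transition state. That fixes what I have to ask.

How high is the climb? The forecaster reasoned that a saturated carbon should bridge two centres poorly compared with a hydrogen. It reasoned that a carbon-carbon bond and an oxygen-hydrogen bond would both have to stretch, so the cost should be high despite a good driving force.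

Where is the proton? The forecaster thought that oxygen and nitrogen should pull on H4 about equally. It expected H4 near the middle, somewhat closer to O4.

Now the energies. The calculation gives a barrier above the separate reactants that comes to 54.3 kcal/mol. On that height, the blind forecast of 49.0 kcal/mol for the barrier was 5.3 kcal/mol too low. The two sides differ by a reaction energy of -14.2 kcal/mol. The way back has a 68.4 kcal/mol reverse barrier above the separate products.

Now the proton. The saddle point has N7-H4 measuring 1.06 Å at the transition state and H4-O4 measuring 1.56 Å. The forecast of 1.30 Å for N7-H4 was 0.24 Å too long. For the oxygen side, the forecast of 1.20 Å for H4-O4 was 0.36 Å too short.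

Now the two forming bonds. On the shares of change: N7-H4 has made 78% of its change in bond order, and C2-C1 has made 24% of its change in bond order. I commit.

In short: a barrier of 54.3 kcal/mol above the separate reactants at B3LYP-D3/TZVP; N7-H4 further along than C2-C1 at the transition state.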